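What changes between the labelled atoms in `C1COC([C:1](=[O:2])[SiH3:3])O1>>C1COC([C:1][O:2][SiH3:3])O1`, and what barrier does the calculation give for that change?

C1 of the reactant, `[O:2]=[C:1]([SiH3:3])C1OCCO1`, is a carbonyl carbon with three neighbours: O2 through a double bond, Si3 through a single bond, and a ring carbon through a single bond. Si3 is the silicon of a silyl group and bears three hydrogen atoms besides its bond to C1. O2 carries no further substituent in the reactant. The ring carbon on C1 bears one hydrogen atom and stands between the two ring oxygen atoms. The ring is a five-membered dioxolane with two oxygen atoms and three carbon atoms; two of those carbons are methylene groups joined to each other. As drawn, from left to right, this step is a 1,2-shift of silicon from carbon to oxygen in an acylsilane.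

The reacting atoms are C1, O2 and Si3. In the reactant, Si3 and O2 are both attached to C1 and have no bond to each other. The Si3-C1 bond breaks, and the C1-O2 bond drops to a single bond. In the product, `[SiH3:3][O:2][C:1]C1OCCO1`, the new bond is Si3-O2: O2 now bears C1 and the silyl group, and C1 is a carbene carbon with two substituents, O2 and the ring carbon. The ring carbon stays on C1 on both sides of the arrow, and no bond of the dioxolane ring changes. Reactant and product hold the same atoms, and neither carries a formal charge as drawn.

Barriers from the reactant at its lowest located minimum, in electronic energy, in the gas phase, on geometries optimised at B3LYP-D3(BJ)/def2-SVP. From M06-2X/def2-TZVP to ωB97M-V/def2-TZVP this step's barrier goes from 33.2 kcal/mol to 33.1 kcal/mol: by -0.1 kcal/mol. Over 81 steps of the class, computed alike, that change has a median of -0.2 kcal/mol; its middle eight tenths run from -0.4 kcal/mol to +0.1 kcal/mol: this step lies inside that span. Between M06-2X/def2-TZVP and ωB97M-V/def2-TZVP the class's median move is small, -0.2 kcal/mol: on a next step of this class computed alike it is the allowance that counts: 0.3 kcal/mol around the barrier at M06-2X/def2-TZVP with the median added, as in eight of ten or more of these steps. On this step itself 33.2 kcal/mol with the median added gives 33.0 kcal/mol, 0.1 kcal/mol from the 33.1 kcal/mol at ωB97M-V/def2-TZVP: within that allowance; taken as it is, the barrier at M06-2X/def2-TZVP misses that at ωB97M-V/def2-TZVP by 0.1 kcal/mol; this step is itself among the 81 steps counted.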